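Of the bonds to be made and broken in `C[C@@H:9]1[S:6][CH:5]=[C:2]1C1OCCO1>>C/[CH:9]=[C:2](\C1OCCO1)[CH:5]=[S:6]`, there is one, S6-C9, and it breaks. As drawn, from left to right, this step is a four-electron ring opening of a 2H-thiete. The reactant is a four-membered ring built from C9, S6, C5 and C2, with a double bond between C5 and C2. C9 is a stereocentre bearing a methyl group and a hydrogen, and C5 bears a hydrogen. C2 bears a dioxolane ring through its acetal carbon, the carbon between the two oxygens. The product is an open chain, a thioaldehyde in which C5 carries S6 and is joined to C2. With S6-C9 broken, S6-C5 rises to a double bond, C5-C2 drops to a single bond and C2-C9 rises to a double bond. C9, a stereocentre in the reactant, is an alkene carbon in the product. Across C2-C9 the product is drawn with the methyl group on the same side as the dioxolane ring and opposite C5. The level is B3LYP-D3(BJ)/def2-SVP throughout, and the kind of energy is electronic; barriers are heights above the reactant at its lowest located minimum; every structure stays as optimised in the gas phase; a solvent model changes the energy alone. This step has a barrier of 21.5 kcal/mol in the gas phase and one of 20.9 kcal/mol in a conductor-like polarizable continuum model of toluene, and the shift is -0.6 kcal/mol. With 106 steps of this class counted, eight of ten shifts lie from -1.1 kcal/mol to -0.1 kcal/mol, around a median of -0.6 kcal/mol; this step belongs to those counted and lies within that span. With a further step of the class in view, to get the barrier in the conductor-like model of toluene, take 0.6 kcal/mol off the one in the gas phase; the margin that goes with the estimate is 0.5 kcal/mol, the span's greatest distance from the median; no error of a continuum model is in that margin, only the spread of the shift; with 0.5 kcal/mol of margin on 0.6 kcal/mol, eight cases of ten share the sign of the shift, while its size runs from -1.1 kcal/mol to -0.1 kcal/mol: which way is settled, how far is not. For the step at hand, 21.5 kcal/mol less 0.6 kcal/mol gives 20.9 kcal/mol, the very value computed in the conductor-like model of toluene, to the tenth; had nothing been taken off, 0.6 kcal/mol would lie between the two.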